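`CC/[CH:8]=[N+:5](/C)[O-:4].C1CC1[C:1]#[CH:2]>>CC[C@H:8]1[N:5](C)[O:4][C:1](C2CC2)=[CH:2]1`

`CC/[CH:8]=[N+:5](/C)[O-:4].CCO[C:1]#[CH:2]>>CCO[C:1]1=[CH:2][C@H:8](CC)[N:5](C)[O:4]1`

One class holds both reactions shown: taken from left to right as drawn, either one is a 1,3-dipolar cycloaddition of a nitrone to an alkyne.

The left-hand side of both reactions holds the same nitrone: C8 carries an ethyl group and a hydrogen and is double-bonded to N5, N5 carries a methyl group and a positive formal charge, and O4 carries a negative formal charge. Its partner is a terminal alkyne, with a triple bond between C1 and C2 and a hydrogen on C2. The one group that differs stands on C1: in the cyclopropyl member, C1 is bonded to a carbon of a three-membered ring; in the ethoxy member, C1 is bonded to the oxygen of an ethoxy group. The right-hand side of each reaction is a single molecule with a five-membered ring made up of C8, N5, O4, C1 and C2. Two bonds form, C8-C2 and O4-C1. C8-N5 drops to a single bond, C2-C1 is a double bond on the right-hand side, and the formal charges on N5 and O4 are gone. The changed group stays on C1, now a ring atom bonded to O4, and so stands directly on an atom whose bonds change, on both sides of each reaction.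

At neither level is a structure relaxed again: reactants and products stand as optimised at B3LYP-D3(BJ)/def2-SVP; a difference of 1.0 kcal/mol or less is too close to call; above that, the lower reaction energy is the more negative or less positive one; the four reaction energies are electronic energies, computed for the gas phase; for both members the reaction energy is taken between the separate, relaxed molecules of the two sides, right-hand side less left-hand side.

For the reaction energy at M06-2X/def2-TZVP the calculation returns -47.5 kcal/mol for the cyclopropyl member and -57.3 kcal/mol for the ethoxy member; the two differ by 9.8 kcal/mol, with the ethoxy member the lower.

At ωB97M-V/def2-TZVP, -50.6 kcal/mol is computed as the reaction energy of the cyclopropyl member, -60.8 kcal/mol as that of the ethoxy member: a difference of 10.2 kcal/mol, and the ethoxy member lies lower.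

The difference, the ethoxy member's reaction energy less the cyclopropyl member's, is what a formal exchange would cost or give: the ethoxy member's reaction forwards together with the cyclopropyl member's backwards.

As the level changes, the cyclopropyl member's reaction energy shifts by -3.1 kcal/mol, the ethoxy member's by -3.5 kcal/mol; with its sign, the difference is -9.8 kcal/mol before and -10.2 kcal/mol after the change, 0.4 kcal/mol apart.

From 451 reactions of this class 474 pairs were formed and counted: a reaction energy shifts by 2.8 kcal/mol in the median, a difference by 0.3 kcal/mol (sizes only); eight in ten differences change by 0.6 kcal/mol at most; ranking is possible at M06-2X/def2-TZVP for 319 pairs: at ωB97M-V/def2-TZVP the ranking comes out the same in 298, opposite in none, too close to call in 21; this pair is one of the pairs counted for the class.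

Given a further pair from this class, take the difference as it stands at M06-2X/def2-TZVP and use that value at ωB97M-V/def2-TZVP: eight pairs out of ten stay within 0.6 kcal/mol; the ranking is kept in 298 of 319 ranked pairs; one reaction energy alone shifts by 2.8 kcal/mol in the median, at least double the 0.3 kcal/mol of a difference; the counts compare one setting with the other and give no verdict on either level.

This pair: a change of 0.4 kcal/mol in the difference, within the 0.6 kcal/mol that covers eight pairs in ten; the ethoxy member stays the lower member, at M06-2X/def2-TZVP and at ωB97M-V/def2-TZVP.

How often such an estimate holds was counted on some computed cases of the class; for further cases it may hold less often.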